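A: The reacting atoms can be read from `O(C[CH:9]=[CH2:5])c1[c:7]c(O[C@@H]2c3c(OC(C)(C)[C@H]2O)ccc(c3)C#N)ncn1>>CC1([C@H]([C@@H](c2c(ccc(C#N)c2)O1)Oc1[c:7]2[C@@H:9](COc2ncn1)[CH2:5])O)C`. C7 is a ring carbon of the pyrimidine and carries the radical. Its two neighbours in the ring each bear an oxygen: one oxygen holds the allyl group, the other links to the bicyclic unit with the cyano group and the hydroxyl group.

B: And the allyl group itself?

A: Its oxygen is bonded to a methylene carbon, and that carbon is bonded to C9. C9 is the inner alkene carbon, and C5 is the methylene end of the double bond.

B: What changes between the two drawings?

A: C9-C7 forms and C5-C9 falls to a single bond. In the product, the radical is on C5. The drawing shows a closure of a five-membered ring by an aryl radical on an allyl group.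

B: Two questions, then. How close do C9 and C7 come at the saddle point, and how much has the alkene bond stretched there?

A: The transition state has C9-C7 of length 2.25 Å at the saddle point and C5-C9 measuring 1.35 Å in the transition state.

B: What is the alkene bond on either side of that picture?

A: The reactant shows a C5-C9 distance of 1.32 Å in the path's first minimum. The product shows C5-C9 measuring 1.49 Å at the product end, beside C9-C7 of length 1.51 Å at the end of the path.

B: How high does the barrier lie, and where does the step end?

A: Now the energies: the zero is the reactant-side minimum, with gas-phase electronic energy. The energies and geometries were taken from a neural network potential, OrbMol v2. The calculation returns a barrier of 1.9 kcal/mol. The step comes with a reaction energy that comes to -37.6 kcal/mol from start to end of the path. The path was followed from one starting conformer. The potential imitates ωB97M-V/def2-TZVPD.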